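`CC[C:6]1=[C:8](Cl)[CH2:9][N:3]=[N:4][CH2:2]1`

Two neighbouring ring carbons of the reactant carry the substituents: C6 bears an ethyl group and C8 a chlorine atom, and a carbon-carbon double bond joins them. Next to each of these carbons stands a methylene carbon: C2 beside C6 and C9 beside C8. Each methylene carbon is bonded in turn to one nitrogen, C2 to N4 and C9 to N3, and the two nitrogens are joined by a double bond. The ring thus has six atoms, four carbons and two nitrogens. The step as drawn is `CC[C:6]1=[C:8](Cl)[CH2:9][N:3]=[N:4][CH2:2]1>>CC[C:6]([C:8](Cl)=[CH2:9])=[CH2:2].[N:3]#[N:4]`. The step drawn here, read from left to right, is a retro-Diels-Alder loss of dinitrogen from a 3,6-dihydropyridazine to a diene. Read from the drawing, two bonds break, C9-N3 and C2-N4, and the ring opens into two molecules, the diene `[CH2:9]=[C:8](Cl)[C:6](=[CH2:2])CC` and dinitrogen `[N:3]#[N:4]`. The chlorine remains on C8 and the ethyl group on C6, while C9 and C2 become the two methylene ends of the diene. In the drawn product C9-C8 and C6-C2 are double bonds, C8-C6 is a single bond, and N4-N3 is a triple bond.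

The forecaster reasoned that electrons would cycle around the ring as the two carbon-nitrogen bonds lengthened. It expected one transition state and no intermediate, and it concluded that the path would run in a single stage. The forecaster judged the driving force to be very large, because the triple bond of dinitrogen should be exceptionally strong and the diene should gain conjugation. The forecaster reasoned that such a driving force should pull the transition state toward the reactant side, and it concluded that the breaking bonds would be only moderately stretched at an early saddle point. The forecaster thought that loss of dinitrogen from this ring should be much easier than from the carbon-only analogue, and it guessed a barrier from that comparison. The substituents would then decide the order of the two breaking bonds. The forecaster pictured partial radical or charge character on the carbon end of a lengthening bond, and it expected that character to spread over the neighbouring allylic carbons. The forecaster argued that the chlorine on C8 should stabilise such character better than an alkyl group would (probably a mistake for character on C9, which spreads to C6 rather than to C8, the middle carbon of that allyl unit), and it expected the chlorine to polarise the forming double bond between C8 and C9. It concluded that C9-N3 should run ahead of C2-N4 on a path that would keep to a single stage.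

Now the path itself, from the reactant end. For the energies that come next, unless something else is named, an energy here is an electronic energy at B3LYP-D3(BJ)/def2-SVP in the gas phase, and a barrier is counted from the minimum at the reactant end of the path. Bond orders are Wiberg bond orders in the IAO basis and charges are IAO charges. On the way up, the two carbon-nitrogen bonds are the place to look. At 26% of the stretch of the path in which the bonds change the electronic energy at B3LYP-D3(BJ)/def2-SVP in the gas phase is 10.8 kcal/mol above the minimum at the reactant end of the path, with C9-N3 at 1.79 Å (bond order 0.65), C2-N4 at 1.80 Å (0.64).

Where does the transition state lie? The transition state comes at 30% of the stretch of the path in which the bonds change. The saddle point has a barrier in electronic energy above the minimum at the reactant end of the path at B3LYP-D3(BJ)/def2-SVP in the gas phase that comes to 11.2 kcal/mol. Beside it stands a barrier in electronic energy above the minimum at the reactant end of the path at ωB97M-V/def2-TZVP//B3LYP-D3(BJ)/def2-SVP in the gas phase that comes to 14.1 kcal/mol. The blind forecast of 33.0 kcal/mol for the barrier in electronic energy above the minimum at the reactant end of the path at B3LYP-D3(BJ)/def2-SVP in the gas phase was 21.8 kcal/mol too high. As for its place on the path, the blind forecast that the transition state would be early holds: judged by how far the bond changes have come, the transition state is early. Then the shape of the whole path: the forecast that the path would run in one stage holds: the path has a single stage.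

Do the two carbon-nitrogen bonds change one after the other or side by side? C9-N3 reaches half of its change at 37% of the stretch of the path in which the bonds change, and C2-N4 reaches half of its change at 36% of that stretch. At the transition state, C2-N4 and C9-N3 are about equally far along. The blind forecast that C9-N3 would change before C2-N4 along the path does not hold: along the path C2-N4 and C9-N3 change together.

Past the saddle point, the same two carbon-nitrogen bonds remain the place to look. At 50% of the stretch of the path in which the bonds change the electronic energy at B3LYP-D3(BJ)/def2-SVP in the gas phase is 4.0 kcal/mol above the minimum at the reactant end of the path, with C9-N3 at 2.04 Å (bond order 0.29), C2-N4 at 2.06 Å (0.29). At 50% of that stretch the path is not yet at its end: the energy there lies 35.0 kcal/mol above the minimum at the product end of the path. The step has a reaction energy of -31.0 kcal/mol in electronic energy between the minima at the two ends of the path at B3LYP-D3(BJ)/def2-SVP in the gas phase. B3LYP-D3(BJ)/def2-SVP puts this step's reaction energy too high: on the same geometries ωB97M-V/def2-TZVP gives -36.2 kcal/mol.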